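Begin with what the forecaster could see: the structures, the bonds that change, the level and the medium. It could see no number of the calculation. You get the same view: `c1([C@@H]([NH2+:5][C@:3](Oc2ccccc2)([O-:2])OC(C)(C)C)c2c(cccc2)Cl)c(ccc(Cl)c1)-n1c(C)nnc1/C=N/NC.c1cc[c:6]([nH:4]c1)=[O:7]>>[OH:2][C@:3]([NH:5][C@@H](c1ccccc1Cl)c1cc(Cl)ccc1-n1c(nnc1/C=N/NC)C)(Oc1ccccc1)OC(C)(C)C.[c:6]1([OH:7])cccc[n:4]1`. The drawing shows a proton relay via 2-pyridone that turns a zwitterionic tetrahedral adduct into the neutral one.

What can you read off the drawing? In the substrate, N5 carries H5 and a positive charge, and O2 on C3 carries a negative charge. The pyridone has H4 on N4 and a double bond between C6 and O7. In the products, the former H4 sits on O2 and the former H5 sits on O7. So O2-H4 and H5-O7 form, while N5-H5 and N4-H4 break.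

How high should the barrier be? The forecaster reasoned that the charge-separated adduct should be poorly stabilised. It expected the neutralising of those charges to release a great deal of energy. It also expected zero-point loss in the two moving protons to bring the free energy barrier down further.

And what should the transition state look like? The forecaster judged O2 to be the strongest base present. It reasoned that O2 should pull strongly on H4 in the starting structure. The forecaster expected H4 to be the further advanced of the two protons, since the pyridone oxygen should turn basic only once the ring nitrogen had started to lose its proton. To the forecaster, H4 should stand past the midpoint and closer to O2. It pictured N4-H4 as stretched, and it guessed a length for O2-H4 as well.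

Now for the calculation. OrbMol v2 (a neural network potential) provided the energies and coordinates. Energies are gas-phase free energy (Grimme's treatment of low modes, 1 atm and 298 K), counted from the minimum at the start of the path, unless noted; at the start of the path the molecules lie together as a single complex.

So how high is it? This step has a 1.1 kcal/mol barrier; the blind guess of 2.0 kcal/mol for the barrier lies 0.9 kcal/mol over the calculated value. The path was followed from a single initial conformer.

Next, the geometry, and you want the two outer pictures in hand for that. The reactant has an N5-H5 length of 1.05 Å at the reactant end and an N4-H4 distance of 1.05 Å at the path's reactant end. The products have O2-H4 of length 0.99 Å at the product end and an H5-O7 distance of 0.99 Å at the product end.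

What lies between them? Take the proton H5. The transition state has N5-H5 measuring 1.10 Å at the transition state and an H5-O7 distance of 1.50 Å at the saddle point. GFN2-xTB provided the bond orders, of Wiberg's kind. Around H5, the saddle point carries N5-H5 with a bond order of 0.70 in the transition state and H5-O7 with a bond order of 0.19. Around H4, it carries N4-H4 with a bond order of 0.37 and O2-H4 with a bond order of 0.50. Two neighbouring bonds belong in this picture too, one at C3 and one in the pyridone: the saddle point has C3-O2 with a bond order of 1.13 and O7-C6 with a bond order of 1.36.

Now the lengths around the proton H4. On the pyridone side, the transition state has N4-H4 measuring 1.34 Å at the saddle; the forecast of 1.32 Å for N4-H4 is 0.02 Å shorter than the calculated value. And on the side of the adduct? The saddle point shows O2-H4 measuring 1.15 Å in the transition structure; the forecast of 1.15 Å for O2-H4 is exactly the calculated value. The potential mimics ωB97M-V with def2-TZVPD. A fit to DFT on steps of this kind lowered the energy of the saddle point by three tenths of a kcal/mol.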